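Notes on one step, forecast first. The forecaster could see the structures, the bonds that change, the level, the medium and what was being asked. It could see no number of the calculation: no energy, no distance, no bond order. The reaction as drawn is `C[C@@H:4]([CH2:9][CH:6]=[CH2:8])[C:5](Cl)=[CH2:3]>>C/[CH:4]=[C:5](/Cl)[CH2:3][CH2:8][CH:6]=[CH2:9]`.

As drawn, from left to right, this step is a Cope rearrangement.

Reading the left side atom by atom: C4 carries a methyl group and one hydrogen, and it is joined to C9 and to C5. C5 carries the chlorine and is double-bonded to the methylene end C3. C9 is a methylene joined to C6, and C6 is double-bonded to the methylene end C8. On the right side C3 and C8 are joined, C4 and C5 are double-bonded with the chlorine still on C5, and C6 and C9 are double-bonded. So C8-C3 forms and C9-C4 breaks. C6-C9 rises to a double bond, C4-C5 rises to a double bond, C8-C6 drops to a single bond and C5-C3 drops to a single bond. The path in question has a boat transition state: the reacting atoms form a ring of six atoms, and at the saddle point they lie roughly as in the boat form of cyclohexane, not as in its chair form.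

Now the forecast. The forecaster reasoned that the six atoms C3, C5, C4, C9, C6 and C8 would pass through one delocalized ring of partial bonds with no charges developing. It reasoned that a boat would stack the two allyl fragments eclipsed and that repulsion would raise the energy, though it mistakenly placed that repulsion between their terminal carbons rather than their central ones, C5 and C6. The methyl group on C4 was thought to weaken the breaking bond and to shave a little off the barrier. The chlorine on C5 should matter very little to the barrier because that central carbon of its allyl fragment should lie close to a node. The forecaster concluded that the cost of the boat would make up the barrier and that the methyl group would trim it slightly. Both partial bonds should be long and of like length. The forecaster expected a compact boat to keep the breaking C9-C4 bond somewhat short and the forming C8-C3 bond slightly longer. The forecaster reasoned that a step of this kind would stay close to symmetric. It concluded that the transition state would be central.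

Now to the calculation: here the level is ωB97M-V/def2-TZVP//B3LYP-D3(BJ)/def2-SVP in the gas phase, energies are told in free energy (harmonic, 1 M) and a barrier is measured from the reactant at its lowest located minimum, save where something else is named. How high is the climb over this boat? The calculation gives a barrier that comes to 44.6 kcal/mol above the reactant at its lowest located minimum, in free energy (harmonic, 1 M) at ωB97M-V/def2-TZVP//B3LYP-D3(BJ)/def2-SVP in the gas phase. The blind forecast of 39.0 kcal/mol for the barrier in free energy (harmonic, 1 M) above the reactant at its lowest located minimum at ωB97M-V/def2-TZVP//B3LYP-D3(BJ)/def2-SVP in the gas phase turned out 5.6 kcal/mol too low. Between the two ends of the path lies a reaction energy of -0.9 kcal/mol between the reactant and the product, each at its lowest located minimum, in free energy (harmonic, 1 M) at ωB97M-V/def2-TZVP//B3LYP-D3(BJ)/def2-SVP in the gas phase.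

Next come the two partial bonds, the forming one to start with. The path ends with a C8-C3 distance of 1.55 Å at the product end of the path, and the optimised saddle point has a C8-C3 distance of 2.18 Å at the transition state. The forecast of 2.22 Å for C8-C3 turned out 0.04 Å too long, which counts as a hit. For the breaking one, the path opens with a C9-C4 distance of 1.55 Å at the reactant end of the path, and the saddle point has a C9-C4 distance of 2.18 Å at the transition state. The forecast of 2.18 Å for C9-C4 turned out exactly right, which counts as a hit.

How far have the bonds come at the saddle point? By bond order is meant the Wiberg bond order in the IAO basis, by charge the IAO charge, at B3LYP-D3(BJ)/def2-SVP. Along the path the bonds change in one stage. The two partial bonds show a C8-C3 bond order of 0.42 at the transition state and a C9-C4 bond order of 0.42. On the side of the new double bonds stand a C6-C9 bond order of 1.46 and a C4-C5 bond order of 1.40. On the side of the old double bonds stand a C8-C6 bond order of 1.47 and a C5-C3 bond order of 1.45. C8-C3 stands at 42% of its change in bond order, and C9-C4 stands at 57% of its change in bond order. On average the two forming and breaking bonds stand at 50% of their change in bond order. The blind forecast that the transition state would be central holds: the transition state is central.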